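Which bonds change in the step `c1cc(ccc1C1CC[N:5](CCC(=O)c2ccc(Cl)cc2)CC=1)Cl.c1cc(F)ccc1[CH2:7][Br:8]>>O=C(CC[N@@+:5]1([CH2:7]c2ccc(F)cc2)CC=C(c2ccc(Cl)cc2)CC1)c1ccc(Cl)cc1.[Br-:8]`, what does its transition state look like, and how high is its barrier?

The substrate contains a six-membered ring with one carbon-carbon double bond, and a para-chlorophenyl ring sits on one carbon of that double bond. N5 is the ring nitrogen. It bears no hydrogen: its neighbours are two ring methylene groups and a chain of two methylene groups attached to a ketone carbonyl, whose carbon carries a second para-chlorophenyl ring. In the fluorobenzyl bromide, C7 is a methylene carbon bonded to Br8 and to a para-fluorophenyl ring.

The step is a halide displacement at carbon by a tertiary amine. N5-C7 forms and C7-Br8 breaks. In the product N5 has four carbon neighbours and a formal positive charge, and Br8 is a bromide ion.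

How long are N5-C7 and C7-Br8 in the transition structure, compared with the reactant and the product? The optimised structures have C7-Br8 of length 1.96 Å at the reactant end of the path and N5-C7 at 1.98 Å and C7-Br8 at 2.58 Å in the transition structure. The product structure has N5-C7 measuring 1.53 Å at the path's end.

How far has each bond changed at the transition state? In what comes next, Wiberg bond orders and charges were taken from GFN2-xTB. The computation shows N5-C7 with a bond order of 0.36 in the transition structure, beside C7-Br8 with a bond order of 0.45.

Which molecule gives up charge, and which takes it up? The substrate has given up charge at the transition state, and the fluorobenzyl bromide has taken up charge at the transition state.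

The origin of both geometries and energies is OrbMol v2, a neural network potential. For the height of the step, gas-phase electronic energy is meant, counted from the two partners' complex, where nothing else is named. In the calculation the step has a 26.8 kcal/mol barrier. The path started from one initial conformer. The potential imitates ωB97M-V in def2-TZVPD.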